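How high is the barrier for a single step in which four bonds to hydrogen change partners?

The reaction as drawn: `[C@:9]([O-:7])(Oc1ccccc1)([NH2+:1][C@@H](C(NCc1ccccc1)=O)c1sccn1)OC(C)(C)C.c1cc[c:6]([nH:3]c1)=[O:10]>>n1ccsc1[C@@H]([NH:1][C@:9](Oc1ccccc1)(OC(C)(C)C)[OH:7])C(NCc1ccccc1)=O.[n:3]1cccc[c:6]1[OH:10]`

The change drawn is a proton relay by way of 2-pyridone that turns a zwitterionic tetrahedral adduct into the neutral form.

Start with the left side. C9 carries four single bonds to heteroatoms: the oxygen of a tert-butoxy group, the oxygen of a phenoxy group, O7 and N1. O7 bears the negative charge. N1 bears the positive charge and holds H1, and its remaining carbon substituent carries an amide group and a thiazole ring. N1 and O7 both sit on C9. The second reactant is the pyridone, with H3 on N3 and O10 double-bonded to C6, and C6 lies between N3 and O10.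

Now the right side. N1 has lost H1 and is neutral, O7 carries the former H3, and the pyridone has become a hydroxypyridine, with the former H1 on O10 and no hydrogen on N3. Two bonds form, O7-H3 and H1-O10. Two break, N1-H1 and N3-H3.

What are the reference lengths for these four bonds? The two hydrogens on nitrogen come with an N1-H1 distance of 1.05 Å at the path's reactant end and an N3-H3 distance of 1.04 Å at the reactant end of the path. The two new bonds come with an O7-H3 separation of 0.99 Å at the product end of the path and an H1-O10 distance of 0.99 Å at the path's end.

Now the saddle point. Which of the two new bonds is the shorter there?

H1-O10 in the transition structure, 1.18 Å, is shorter than O7-H3, 1.36 Å.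

And which of the two old bonds is the longer?

N1-H1 in the transition structure, 1.33 Å, is longer than N3-H3, 1.13 Å.

How far has each bond changed in electronic terms? Bond orders are of Wiberg's kind, from GFN2-xTB. The new bonds show O7-H3 with a bond order of 0.25 at the transition state and H1-O10 with a bond order of 0.48. The old ones show N1-H1 with a bond order of 0.39 and N3-H3 with a bond order of 0.62.

Two bonds between heavy atoms stand next to these hydrogens: C9-O7 on the adduct and O10-C6 on the pyridone. What do they look like at the saddle point? The calculation shows C9-O7 with a bond order of 1.21 in the transition structure and O10-C6 with a bond order of 1.31.

That leaves the energy.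

Behind both geometries and energies stands a neural network potential named OrbMol v2.

Gas-phase free energy (298 K, 1 atm, low modes after Grimme) is meant, counted from the minimum at the start of the path, except where stated; at the reactant end the molecules form a single complex.

How high is it, then? This step has a 2.0 kcal/mol barrier. The path began from a single starting conformer.

And where does the step finish? The computation yields a reaction energy that comes to -2.9 kcal/mol between the path's two minima, with the products together as one complex. The potential was built to copy ωB97M-V in def2-TZVPD. The energy of the saddle point was lowered by three tenths of a kcal/mol, a shift fitted to DFT on steps of this kind.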